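Start with the groups that sit at the reacting atoms of the step you have in front of you: `Clc1ccc([C:5]#[C:8][CH2:3][B:1]2OCCO2)cc1.[CH2:6]=[O:9]>>Clc1ccc([C:5](=[C:8]=[CH2:3])[CH2:6][O:9][B:1]2OCCO2)cc1`. As drawn, from left to right, this step is a propargylboration of an aldehyde, in which the far end of the triple bond takes the carbonyl carbon over a ring of six. What stands on the left? You have `Clc1ccc([C:5]#[C:8][CH2:3][B:1]2OCCO2)cc1`, with a triple bond between C5 and C8, and beside it `[CH2:6]=[O:9]`, formaldehyde, with a double bond between C6 and O9. What sits at C5? A benzene ring, joined directly to that carbon, with a chlorine at the ring position opposite C5. And at the other end of the triple bond? C8 carries the methylene carbon C3, and C3 carries the boron atom B1. Look at the boron next: B1 stands in a ring of five atoms, made of boron, two oxygens and two carbons. What does formaldehyde bring to the reacting carbon? C6 carries hydrogen as its one kind of substituent. Now the right side, where you find one molecule, `[CH2:3]=[C:8]=[C:5]([CH2:6][O:9][B:1]1OCCO1)c1ccc(Cl)cc1`. Which bonds are new? C5-C6 forms, and B1-O9 forms. Which bond is gone? C3-B1 breaks. What has become of the carbon chain? C8-C3 rises to a double bond, and C5-C8, triple on the left, is a double bond on the right. C5, C8 and C3 stand in an allene: two double bonds that share C8. And the carbonyl? O9-C6 drops to a single bond. Three oxygens stand on B1 on the right.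

The class is one in which two molecules become one; the geometries, the harmonic frequencies and the energies all come from one level, B3LYP-D3(BJ)/def2-SVP in the gas phase; both reaction energies are differences between the separate, relaxed molecules of the two sides, product side less reactant side. The correction of this step is +4.2 kcal/mol: its reaction energy is -48.5 kcal/mol in electronic energy and -44.3 kcal/mol with zero-point energy. Every vibration keeps some energy even at absolute zero, its zero-point energy, and the correction is the change of that energy; where two molecules join, part of their translation and rotation turns into new vibrations, which add to the product side's zero-point energy. For the 30,156 computed steps of whatever class in which two molecules become one, the largest with 28 non-hydrogen atoms, the median of the corrections is +4.5 kcal/mol and four in five fall between +3.4 kcal/mol and +5.6 kcal/mol; for a step whose class is not counted, that gives the rule by the count of molecules: electronic reaction energy plus 4.5 kcal/mol, margin 1.1 kcal/mol. That margin comes from the classes counted, most of them cycloadditions, and holds less often outside them. In this one class 48 steps are counted: median correction +3.8 kcal/mol, four fifths of them between +3.1 kcal/mol and +4.3 kcal/mol; this step lies inside that range. To estimate the reaction energy with zero-point energy of a further step of this class, add 3.8 kcal/mol to its electronic reaction energy and allow a margin of 0.7 kcal/mol, and at least four in five of the counted corrections lie that near the median; what the margin covers is the correction's spread, not the error of a reaction energy. On this step, by the count of molecules alone, -48.5 kcal/mol plus 4.5 kcal/mol gives -44.0 kcal/mol, which lies 0.3 kcal/mol from the computed -44.3 kcal/mol: inside the count's margin of 1.1 kcal/mol. Worked with the class's median, -48.5 kcal/mol plus 3.8 kcal/mol comes to -44.7 kcal/mol, which lies 0.4 kcal/mol from the computed -44.3 kcal/mol, inside the class's margin of 0.7 kcal/mol; of the two the rule by the count of molecules lands nearer.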